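`[H]/N=[C:1](N)\[C:6](C)=[N:8]\O`

C1-N8 forms and C1-C6 breaks in the reaction `[H]/N=[C:1](N)\[C:6](C)=[N:8]\O>>[H]/N=[C:1](N)\[N+:8](O)=[C-:6]\C`. The steps of one class all share one pattern of changing bonds between the same elements; in this step a carbon-nitrogen bond forms and a carbon-carbon bond breaks; the members are steps that start from one molecule, taken from two public data sets and computed anew. The sorting looks at the changing bonds and at which of them share an atom, at nothing beyond in the molecule; the members hold up to 10 non-hydrogen atoms. The reactant is an acyclic, uncharged molecule of seven non-hydrogen atoms. C1 is an amidine carbon: it bears an amino group, a double bond to an imino nitrogen and a single bond to C6. C6 is the carbon of an oxime: it bears a methyl group and a double bond to N8. N8 carries a hydroxyl group. No hydrogen atom stands on C1 or C6 in the reactant. The labelled atoms form a connected row, with C6 between C1 and N8, which places C1 and N8 one atom apart as drawn. C1-N8 and C1-C6 share C1, and their other ends, N8 and C6, are neighbours: the amidine carbon exchanges a carbon neighbour for a nitrogen neighbour. In the product, N8 has three neighbours, namely C1, the hydroxyl oxygen and C6, and it bears a formal positive charge. C6 now has two neighbours, N8 and the methyl carbon, and it bears a formal negative charge. These two formal charges stand on adjacent atoms and cancel, which leaves the product neutral as drawn. Measured from the minimum at the reactant end of the path, the two barriers share one level, B3LYP-D3(BJ)/def2-SVP in the gas phase, which also gave geometries and harmonic frequencies; in this class one molecule passes through the saddle point. The energy that vibrations keep at absolute zero, the zero-point energy, differs between starting point and saddle point: that difference is added to the electronic barrier. This step's barrier is 77.4 kcal/mol in electronic energy and 74.3 kcal/mol with zero-point energy: a correction of -3.1 kcal/mol. The class is counted over 250 steps: their median correction is -2.1 kcal/mol, and four in five of them fall between -3.1 kcal/mol and -1.7 kcal/mol; the step told here lies at the lower end of that range. On a further step of the class take 2.1 kcal/mol off the electronic barrier and keep a margin of 1.0 kcal/mol: that held in at least four of five counted steps. Checked on this step itself: 75.3 kcal/mol from the rule, 74.3 kcal/mol from the calculation, a distance of 1.0 kcal/mol, inside the margin.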